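I start with the drawing. The step is `C/[CH:9]=[CH:1]/C.Fc1cc(F)cc([C:10](=[O:8])[O:7][OH:6])c1>>C[C@@H:9]1[C@@H:1](C)[O:6]1.Fc1cc(F)cc([C:10]([OH:8])=[O:7])c1`. C9 and C1 are joined by the double bond, and each of them carries one methyl group and one hydrogen. O6 is the outer oxygen of the peroxide unit: it carries H6 and is bonded to O7. O7 is bonded to C10. C10 also bears O8 as its carbonyl oxygen, and a phenyl ring with two fluorine atoms.

Now the other side. O6 bridges C9 and C1 in a three-membered ring, so C9-O6 forms and C1-O6 forms. O6-O7 breaks. O6-H6 breaks too, and H6-O8 forms. C9-C1 drops to a single bond. C10-O8 drops to a single bond, and O7-C10 rises to a double bond. The carboxylic acid on the right keeps C10, O7 and O8.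

As drawn, from left to right, this step is an epoxidation of an alkene by a peracid (the Prilezhaev reaction).

I need a level before I can talk about energies. The saddle point and the minima on both sides were optimised at B3LYP-D3(BJ)/def2-SVP. Every other level here is a single point on those geometries. So I have three questions. How high is the barrier at the geometry's own level? What does the dispersion term do to it? What does a different functional with a different basis set give?

Unless something else is named, an energy here is an electronic energy at B3LYP-D3(BJ)/def2-SVP in the gas phase, and a barrier is counted from the separated molecules. I begin at home, where the calculation gives a barrier above the separated molecules, in electronic energy at B3LYP-D3(BJ)/def2-SVP in the gas phase that comes to 8.2 kcal/mol. For the whole step I get a reaction energy of -51.6 kcal/mol between the separate, relaxed molecules of the two sides, in electronic energy at B3LYP-D3(BJ)/def2-SVP in the gas phase.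

Next I keep the basis set and take the dispersion term away. That leaves a barrier above the separated molecules, in electronic energy at B3LYP/def2-SVP//B3LYP-D3(BJ)/def2-SVP in the gas phase that comes to 12.5 kcal/mol. The step as a whole comes to a reaction energy of -51.7 kcal/mol between the separate, relaxed molecules of the two sides, in electronic energy at B3LYP/def2-SVP//B3LYP-D3(BJ)/def2-SVP in the gas phase. At B3LYP-D3(BJ)/def2-SVP, in electronic energy, the D3(BJ) dispersion term lowers the barrier, counted from the separated molecules, by 4.3 kcal/mol.

One level remains, and it changes both the functional and the basis set. Here I find a barrier above the separated molecules, in electronic energy at ωB97X-D/def2-TZVP//B3LYP-D3(BJ)/def2-SVP in the gas phase that comes to 18.6 kcal/mol. The whole step stands at a reaction energy of -54.4 kcal/mol between the separate, relaxed molecules of the two sides, in electronic energy at ωB97X-D/def2-TZVP//B3LYP-D3(BJ)/def2-SVP in the gas phase. Now I set this barrier beside the one from the geometry's own level. With B3LYP-D3(BJ)/def2-SVP as the reference, ωB97X-D/def2-TZVP//B3LYP-D3(BJ)/def2-SVP gives a barrier, counted from the separated molecules, that is 10.4 kcal/mol higher, in electronic energy in the gas phase.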